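`[CH3:6][OH:4].Fc1ccccc1[N:9]=[CH2:1]>>[CH2:6]=[O:4].Fc1ccccc1[NH:9][CH3:1]`

`[CH3:6][OH:4].CC(C)[N:9]=[CH2:1]>>[CH2:6]=[O:4].CC(C)[NH:9][CH3:1]`

One class holds both reactions shown: taken from left to right as drawn, either one is an uncatalysed transfer of two hydrogens from an alcohol to an imine.

The single change between the two reactions is the group on N9: the 2-fluorophenyl member carries a 2-fluorophenyl ring there, the isopropyl member an isopropyl group. On the left-hand side of each stand the alcohol `[CH3:6][OH:4]` and an imine, `[CH2:1]=[N:9]c1ccccc1F` for the 2-fluorophenyl member and `[CH2:1]=[N:9]C(C)C` for the isopropyl member. On the right-hand side stand `[CH2:6]=[O:4]` and an amine, `[CH3:1][NH:9]c1ccccc1F` for the 2-fluorophenyl member and `[CH3:1][NH:9]C(C)C` for the isopropyl member. The right-hand side has two bonds that the left-hand side lacks, H6-C1 and H4-N9. Two are gone, H6-C6 and O4-H4. C6-O4 rises to a double bond, and C1-N9 drops to a single bond. On both sides the changed group stands directly on N9, an atom whose bonds change, and C6 and O4 stand in a separate molecule from it. In the 2-fluorophenyl member a ring carbon is bonded to N9, and the fluorine stands on the ring carbon next to that one. In the isopropyl member the central carbon is bonded to N9, and its two methyl groups lie one atom further off.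

One definition serves both members: right-hand side less left-hand side, taken between the separate, relaxed molecules of the two sides; the four reaction energies are computed at B3LYP-D3(BJ)/def2-SVP for the gas phase; reactants and products keep the structures optimised at B3LYP-D3(BJ)/def2-SVP, where their harmonic frequencies are computed as well; two reaction energies within 1.0 kcal/mol of each other are too close to call; otherwise the more negative one is named as the lower; a molecule's zero-point-corrected energy takes in, beside the electronic energy, the energy that its harmonic vibrations keep at absolute zero. The reaction energies in electronic energy are -10.9 kcal/mol (the 2-fluorophenyl member) and -3.7 kcal/mol (the isopropyl member): the 2-fluorophenyl member is lower in reaction energy by 7.2 kcal/mol. In the zero-point-corrected energy the 2-fluorophenyl member shows a reaction energy of -11.4 kcal/mol, the isopropyl member one of -4.0 kcal/mol: a difference of 7.4 kcal/mol, and the 2-fluorophenyl member lies lower. Subtracting the 2-fluorophenyl member's reaction energy from the isopropyl member's gives the energy of a formal exchange: the isopropyl member's reaction forwards, the 2-fluorophenyl member's backwards. The shifts from electronic energy to the zero-point-corrected energy are -0.5 kcal/mol (the 2-fluorophenyl member) and -0.3 kcal/mol (the isopropyl member); the difference between the two changes by 0.2 kcal/mol, from +7.2 kcal/mol to +7.4 kcal/mol. Within the class (133 counted pairs from 123 reactions), by size, reaction energies shift by 0.3 kcal/mol in the median and differences change by 0.2 kcal/mol; eight in ten differences change by no more than 0.3 kcal/mol; for the 91 pairs that can be ranked in electronic energy, the ranking in the zero-point-corrected energy is the same in 90, reversed in none and too close to call in 1; this pair was itself counted. For one more pair from the class, estimate the difference in the zero-point-corrected energy by the one in electronic energy; eight times out of ten the two lie within 0.3 kcal/mol; in 90 of the 91 ranked pairs the lower member stays the same; the 0.2 kcal/mol of a difference compares with 0.3 kcal/mol for a reaction energy on its own: larger, though not double; the 0.3 kcal/mol reflects how the differences scatter, not how accurate the harmonic treatment is. Held against that rule, this pair's difference changes by 0.2 kcal/mol, within the rule's 0.3 kcal/mol; and the 2-fluorophenyl member keeps the lower reaction energy from electronic energy to the zero-point-corrected energy.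

How often such an estimate holds was counted on some computed cases of the class; for further cases it may hold less often.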